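The forecaster saw the drawn reaction, the bonds that change, the level, the medium and the questions asked, and no number of the calculation: no energy, no length and no bond order. The reaction is `C/[N+:4]([CH2-:5])=[CH:2]/c1ccc(F)cc1.OC[C:3]#[CH:7]>>C[N:4]1[CH2:5][C:3](CO)=[CH:7][C@H:2]1c1ccc(F)cc1`. The step drawn here, read from left to right, is a 1,3-dipolar cycloaddition of an azomethine ylide to an alkyne. Partner A is `[CH2-:5]/[N+:4](C)=[CH:2]\c1ccc(F)cc1`, which bears C2, N4 and C5, and partner B is `[CH:7]#[C:3]CO`, which bears C3 and C7.

In partner A, N4 carries a methyl group and a formal positive charge. As drawn, it is joined to C2 by a double bond and to C5 by a single bond. C5 is a methylene end with a formal negative charge, and C2 carries one hydrogen and a fluorophenyl ring. In partner B, C3 and C7 are joined by a triple bond; C3 bears a hydroxymethyl group and C7 is the terminal carbon. Two bonds form, C2-C7 and C5-C3, and they close a ring of five atoms: N4, C5, C3, C7 and C2. In the drawn product C3 and C7 share a double bond, and C2-N4 drops to a single bond.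

The forecaster reasoned that with no withdrawing group on either carbon end, partner A would be high in energy and strongly nucleophilic. Even an unactivated alkyne such as partner B should then react readily. In the forecaster's view the barrier above the complex of the two partners should be low. The fluorophenyl ring on C2 was thought to spread the charge of the ylide and to make C2 the less reactive end. The forecaster expected C5-C3 to be the shorter forming bond at the transition state, with C2-C7 the longer one. The forecaster reasoned that a ring formation releasing energy would go with an early transition state. Both forming bonds should then be largely unformed at the top of the barrier.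

Now the calculation. Here the level is ωB97M-V/def2-TZVP//B3LYP-D3(BJ)/def2-SVP in the gas phase, energies are told in electronic energy and a barrier is measured from the complex of the two partners, save where something else is named. The saddle point of this step has a single imaginary frequency of 307i cm-1, and along the path the bonds change in one stage.

Next, the height of that saddle point. Keeping the structures of the saddle point and of the minima on both sides as B3LYP-D3(BJ)/def2-SVP gave them, the barrier in electronic energy above the complex of the two partners in the gas phase is 4.4 kcal/mol at B3LYP-D3(BJ)/def2-SVP, 5.5 kcal/mol at B3LYP/6-31G(d), 3.0 kcal/mol at PBE0-D3(BJ)/def2-SVP, 3.7 kcal/mol at PBE0-D3(BJ)/def2-TZVP and 4.9 kcal/mol at ωB97M-V/def2-TZVP. The blind forecast of 12.0 kcal/mol for the barrier in electronic energy above the complex of the two partners at ωB97M-V/def2-TZVP//B3LYP-D3(BJ)/def2-SVP in the gas phase was 7.1 kcal/mol too high. The ring closure as a whole comes with a reaction energy of -82.6 kcal/mol at ωB97M-V/def2-TZVP//B3LYP-D3(BJ)/def2-SVP in the gas phase, in electronic energy, between the minima at the two ends of the path.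

What does it take to bring the partners to the saddle point? The electronic distortion energy of partner A at B3LYP-D3(BJ)/def2-SVP in the gas phase, 6.5 kcal/mol, and that of partner B, 6.2 kcal/mol, are about the same. Between the distorted partners the calculation finds an electronic interaction energy of -14.3 kcal/mol between the two distorted partners at the transition state at B3LYP-D3(BJ)/def2-SVP in the gas phase. The frontier orbitals of the two partners can pair in two ways. Partner A brings the HOMO of partner A at -4.4 eV at B3LYP-D3(BJ)/def2-SVP, and partner B brings the LUMO of partner B at 0.4 eV at B3LYP-D3(BJ)/def2-SVP. Of the two pairings, the gap from the HOMO of partner B to the LUMO of partner A at B3LYP-D3(BJ)/def2-SVP, 6.4 eV, is larger than the gap from the HOMO of partner A to the LUMO of partner B at B3LYP-D3(BJ)/def2-SVP, 4.8 eV.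

The geometry of the forming bonds is the next question. The optimised saddle point has a C2-C7 distance of 2.48 Å at the transition state. The forecast of 2.35 Å for C2-C7 was 0.13 Å too short, which counts as a hit. The other forming bond shows a C5-C3 distance of 2.43 Å. The forecast of 2.22 Å for C5-C3 was 0.21 Å too short. The product ring has a C2-C7 distance of 1.51 Å at the product end of the path and a C5-C3 distance of 1.51 Å.

How far have the bonds come at the saddle point? By bond order is meant the Wiberg bond order in the IAO basis, at B3LYP-D3(BJ)/def2-SVP. The computed structure has C2-C7 with a bond order of 0.21 at the transition state and C5-C3 with a bond order of 0.22. Among the bonds of the partners themselves it has C2-N4 with a bond order of 1.29, C7-C3 with a bond order of 2.61 and C5-N4 with a bond order of 1.34. In the motion across the saddle point, of the stretching of the two forming bonds in the imaginary mode, C5-C3 makes up 58%. C2-C7 has made 19% of its change in bond order at the transition state, and C5-C3 has made 20% of its change in bond order. At the transition state, C5-C3 and C2-C7 are about equally far along. The two forming bonds have made 20% of their change in bond order on average at the transition state. The blind forecast that the transition state would be early holds: the transition state is early.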